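`C[C:2]1=[C:5](c2ccc(Cl)cc2)[N:6](C)[C:4](=[O:9])[C:3]1=O`

N6-C4 and C4-C3 are the bonds at issue in the reaction `C[C:2]1=[C:5](c2ccc(Cl)cc2)[N:6](C)[C:4](=[O:9])[C:3]1=O>>C[C:2](/[C:5](c1ccc(Cl)cc1)=[N:6]/C)=[C:3]=O.[C-:4]#[O+:9]`. The step drawn here, read from left to right, is a loss of carbon monoxide from a pyrrole-2,3-dione to an imidoylketene. The reactant, `C[C:2]1=[C:5](c2ccc(Cl)cc2)[N:6](C)[C:4](=[O:9])[C:3]1=O`, is a five-membered ring of one nitrogen atom and four carbon atoms. In it, C2 bears a methyl group and is doubly bonded to C5, which bears a para-chlorophenyl group. N6 bears a second methyl group and is bonded to C5 and C4. C3 and C4 are adjacent carbonyl carbons, and the oxygen on C4 is O9. Both bonds named at the outset break, and these are the two bonds that tie C4 to its ring neighbours. No pair of atoms that is unbonded on the reactant side is bonded on the product side; what is new on that side lies in the order of bonds between atoms already joined. The larger product, `C/[N:6]=[C:5](/[C:2](C)=[C:3]=O)c1ccc(Cl)cc1`, is an open chain with N6 and C3 as the two ends of the former ring. There, N6-C5 rises to a double bond, and C2-C5 drops to a single bond. C3-C2 rises to a double bond, and C3 is also doubly bonded to its oxygen, which gives the ketene unit. The other product, `[C-:4]#[O+:9]`, is carbon monoxide, made up of C4 and O9. C4-O9, a double bond in the ring, is drawn as a triple bond here, with a formal negative charge on C4 and a formal positive charge on O9. The comparison is of electronic energies in the gas phase; one set of geometries, optimised at B3LYP-D3(BJ)/def2-SVP, serves both levels; by reaction energy is meant the difference between the separate, relaxed molecules of the two sides. This step's reaction energy reads 39.0 kcal/mol at B3LYP/def2-SVP and 42.9 kcal/mol at B3LYP-D3(BJ)/def2-SVP; that is a shift of +3.9 kcal/mol. For this class (226 counted steps), the median shift is +3.9 kcal/mol and eight of ten fall between +3.4 kcal/mol and +4.2 kcal/mol; among those counted, this step lies inside that span. As to a further step of the class, the class's rule gives that step's reaction energy at B3LYP-D3(BJ)/def2-SVP as the one at B3LYP/def2-SVP plus 3.9 kcal/mol, usually to within 0.5 kcal/mol (how far that span reaches from its median); that margin is on the change of level alone. On this step 39.0 kcal/mol plus 3.9 kcal/mol gives 42.9 kcal/mol, which is the value computed at B3LYP-D3(BJ)/def2-SVP to the tenth.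

How often such an estimate holds was counted on some computed cases of the class; for further cases it may hold less often.

This step's reaction energy is better taken from ωB97M-V/def2-TZVP, which on the same geometries gives +32.2 kcal/mol.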